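I start at the reactant end of the path, with the reaction as drawn: `C[C:9]1=[C:1](F)[CH2:5][O:7][S@@:3](=O)[CH2:6]1>>C[C:9]([C:1](F)=[CH2:5])=[CH2:6].O=[S:3]=[O:7]`. I read the ring off the left side. It has six atoms: C9, C1, C5, O7, S3 and C6. C9 carries the methyl group. C1 carries the fluorine. C9 and C1 share the ring's double bond. C5 and C6 are the two methylene ends. C5 is tied to O7, and C6 is tied to S3. O7 and S3 are joined, and S3 holds a second oxygen outside the ring, doubly bonded. S3 is a stereocentre as drawn.

As drawn, from left to right, this step is a retro-hetero-Diels-Alder loss of sulfur dioxide from a sultine to a diene.

Now the right side. The diene `[CH2:6]=[C:9](C)[C:1](=[CH2:5])F` holds C6, C9, C1 and C5 in one open chain of four carbons, with the methyl group on C9 and the fluorine on C1. The other molecule, `O=[S:3]=[O:7]`, holds S3, O7 and the second oxygen.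

I commit to the bookkeeping. Two bonds must break: C6-S3 and C5-O7. C6-C9 rises to a double bond. C1-C5 rises to a double bond. C9-C1 drops to a single bond. O7-S3 rises to a double bond. The two breaking bonds are the ones I will follow.

I fix my conventions now. Energies are given in electronic energy at B3LYP-D3(BJ)/def2-SVP in the gas phase and a barrier is counted from the minimum at the reactant end of the path, unless something else is named. The bond orders are of Wiberg's kind, in the IAO basis and the charges are IAO charges.

I put my finger on C6-S3 and C5-O7. In the calculation, at 51% of the stretch of the path in which the bonds change, the electronic energy at B3LYP-D3(BJ)/def2-SVP in the gas phase is 21.2 kcal/mol above the minimum at the reactant end of the path, with C6-S3 at 2.18 Å (bond order 0.48), C5-O7 at 1.95 Å (0.42).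

Where does the transition state lie? The transition state is reached at 52% of the stretch of the path in which the bonds change.

How high is the barrier? The calculation gives a barrier of 21.1 kcal/mol at B3LYP-D3(BJ)/def2-SVP in the gas phase, in electronic energy, above the minimum at the reactant end of the path. Right beside it stands a barrier of 25.3 kcal/mol at ωB97M-V/def2-TZVP//B3LYP-D3(BJ)/def2-SVP in the gas phase, in electronic energy, above the minimum at the reactant end of the path.

How far have the breaking bonds come at the transition state? The two breaking bonds have made 53% of their change in bond order at the transition state, on average: by that measure (under 40% early, over 60% late) it is central; where it lies on the way, in per cent of the stretch, is another measure. The path runs in one stage.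

I read C6-S3 and C5-O7 again. Next, at 97% of the stretch of the path in which the bonds change, the electronic energy at B3LYP-D3(BJ)/def2-SVP in the gas phase is 10.2 kcal/mol above the minimum at the reactant end of the path, with C6-S3 at 2.66 Å (bond order 0.12), C5-O7 at 2.62 Å (0.05). The path goes on beyond the point at 97% of that stretch: the energy there is still 2.5 kcal/mol above the minimum at the product end of the path. The step carries a reaction energy of 7.7 kcal/mol at B3LYP-D3(BJ)/def2-SVP in the gas phase, in electronic energy, between the minima at the two ends of the path.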